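Which bonds change, and between which labelled atoms, in the step `CC(=O)[C:2]#[N+:6][O-:5].c1csc([C:7]#[CH:4])c1>>CC(=O)[c:2]1[n:6][o:5][c:7](-c2cccs2)[cH:4]1`, and how high is its barrier?

An acetyl group sits on C2 of `CC(=O)[C:2]#[N+:6][O-:5]`, with its carbonyl carbon bonded directly to C2. C2 is triply bonded to N6, N6 carries a formal positive charge, and O5, singly bonded to N6, carries a formal negative charge. In `[CH:4]#[C:7]c1cccs1` a thiophene ring sits on C7, attached through the ring carbon next to sulfur. C7 is triply bonded to C4, which bears one hydrogen and stands at the end of the molecule.

The step drawn here, read from left to right, is a 1,3-dipolar cycloaddition of a nitrile oxide to an alkyne.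

The answer starts from the ends of the two reacting units. C2 and O5 are the two ends of the chain C2, N6, O5 in the nitrile oxide, and C7 and C4 are the two carbons of the alkyne. Two bonds form. C2-C4 is a new bond between the carbon bearing the acetyl group and the carbon bearing the hydrogen. O5-C7 is a new bond between the oxygen and the carbon bearing the thiophene ring. With the product written in localised bonds, C2-N6 drops from a triple to a double bond, and C4-C7 drops from a triple to a double bond. At the saddle point C2, N6, O5, C7 and C4 form a ring of five atoms.

The product `CC(=O)[c:2]1[cH:4][c:7](-c2cccs2)[o:5][n:6]1` contains a new isoxazole ring of five atoms, closed by C2-C4 and O5-C7. In it C2 bears the acetyl group, C7 the thiophene ring and C4 its hydrogen, while N6 and O5 carry no formal charge.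

Counted from the separated molecules; in this class two molecules meet at the saddle point; all at B3LYP-D3(BJ)/def2-SVP, geometries and harmonic frequencies too, as ideal gases at 298.15 K and 1 atm each. Added here are the changes in zero-point energy and thermal enthalpy and the entropy term, which is minus the temperature times the change in entropy. A correction of +11.8 kcal/mol leads from 3.8 kcal/mol in electronic energy to 15.6 kcal/mol in free energy. Two molecules become one unit at the saddle point, so free motion turns into vibration: the entropy term alone comes to +11.6 kcal/mol. Four in five of 118 counted reactions of the class show a correction from +11.8 kcal/mol to +15.2 kcal/mol, median +13.4 kcal/mol; here it lies at the lower end of that range. What to try on a further reaction of the class: add 13.4 kcal/mol, allow a margin of 1.8 kcal/mol; at least four cases in five stayed inside that. Here: 3.8 kcal/mol plus 13.4 kcal/mol makes 17.2 kcal/mol, against 15.6 kcal/mol computed: 1.6 kcal/mol apart, inside the margin.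

How often such an estimate holds was counted on some computed cases of the class; for further cases it may hold less often.

B3LYP-D3(BJ)/def2-SVP puts this step's electronic barrier too low: on the same geometries ωB97M-V/def2-TZVP gives 11.5 kcal/mol.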